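The ring of atoms in which the bonds change is the place to start, and it can be picked out of the drawn reaction: `CC(=O)[CH:6]=[N+:2]=[N-:7].CC[C:8](C)=[CH2:4]>>CC[C@:8]1(C)[N:7]=[N:2][C@@H:6](C(C)=O)[CH2:4]1`. On one side stands the diazo ketone `CC(=O)[CH:6]=[N+:2]=[N-:7]`. Its chain runs from C6, which carries one hydrogen and the acetyl group, through N2 to the end nitrogen N7. As drawn, N2 bears a formal plus charge and N7 a formal minus charge. On the other side stands the alkene `[CH2:4]=[C:8](C)CC`. Its double bond joins the methylene end C4 to C8, and C8 carries a methyl group and an ethyl group.

Now walk around the reacting atoms: C6, N2, N7, C8, C4 and back to C6. At the saddle point these make a ring of five atoms, and the calculation describes the carbonyl of the acetyl group as s-trans to the reacting C6-N2 double bond.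

Two bonds must form to close that circuit. C6-C4 forms, and N7-C8 forms. The pairing deserves a careful look: the carbon of the diazo unit goes to the methylene end of the alkene, and the end nitrogen goes to the carbon that holds the methyl and ethyl groups. C6-N2 drops to a single bond. C4-C8 drops to a single bond. Between N2 and N7 the drawings show a double bond on each side. No hydrogen moves, and no atom leaves: two molecules become one.

The product `CC[C@@:8]1(C)[CH2:4][C@H:6](C(C)=O)[N:2]=[N:7]1` holds a five-membered ring made of two nitrogens joined by a double bond and three carbons. The formal charges of the starting diazo unit are gone. C6 keeps its hydrogen and its acetyl group, whose carbonyl takes no part in the ring. C4 is now a ring methylene. C8 carries no hydrogen, only its methyl group, its ethyl group and its two ring bonds. C6 and C8 are both stereocentres as drawn.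

No structure was relaxed in a solvent: each number there rests on single points at the gas-phase geometries and is set against the gas phase; energies are electronic, at B3LYP-D3(BJ)/def2-SVP, the barrier counted from the complex of the two partners; 0.5 kcal/mol or less counts as about the same. The calculation gives this step a barrier of 20.8 kcal/mol in the gas phase. The conductor-like model raises the barrier by 0.7 kcal/mol in acetonitrile and raises it by 0.3 kcal/mol in toluene: the second counts as about the same as in the gas phase. SMD raises the barrier by 0.3 kcal/mol in acetonitrile and raises it by 0.2 kcal/mol in toluene: both count as about the same as in the gas phase. Which of the two continuum models is used, the conductor-like one or SMD, moves the barrier by no more than 0.5 kcal/mol for either solvent. The charges are IAO charges. The labelled atoms are C6, N2 and N7 of the diazo unit and C4 and C8 of the alkene: C6-C4 and N7-C8 form, while C6-N2 and C4-C8 each drop to a single bond. The labelled atoms bear 0.30 e less charge, whatever its sign, at the transition state than at the reactant end of the path. Of every 100 of the 7,221 steps computed alike whose labelled atoms bear over 0.10 e less charge, signs aside, at the transition state, acetonitrile in the conductor-like model lowers the barrier in 31, leaves it about the same in 37 and raises it in 32: this step is one of the 32 with the higher barrier; in SMD acetonitrile leaves this step's barrier about the same.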